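`C[C:5]([O:4][C@@H:3](c1cccc(C#N)c1)[CH:8]=[CH2:6])=[CH2:7]`

An ether oxygen, O4, joins two carbons in the reactant: C3, which bears a vinyl group (C8-C6) and an aryl ring with a cyano group in the meta position, and C5, which bears a methyl group and the methylene end C7. The step as drawn, with these labels, is `C[C:5]([O:4][C@@H:3](c1cccc(C#N)c1)[CH:8]=[CH2:6])=[CH2:7]>>C[C:5](=[O:4])[CH2:7][CH2:6]/[CH:8]=[CH:3]\c1cccc(C#N)c1`. The two terminal carbons, C7 and C6, are the atoms that join, so C7-C6 forms, and O4-C3 breaks in the same step. C5-O4 rises to a double bond and C3-C8 rises to a double bond. C7-C5 drops to a single bond, and C8-C6 drops to a single bond. The aryl ring stays on C3 and the methyl group stays on C5. As drawn, from left to right, this step is a Claisen-type [3,3]-sigmatropic rearrangement of an allyl vinyl or allyl aryl ether, sulfide or amine.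

At the saddle point the reacting atoms form a ring of six atoms, and its shape is a boat. This saddle point and the minima on both sides were optimised at B3LYP-D3(BJ)/def2-SVP in the gas phase, and every other level named here is a single-point energy on those optimised structures. How high is the barrier at the level of the geometry? What does each other level do to that number? And what is the reaction energy at each of them?

What follows is electronic energy at B3LYP-D3(BJ)/def2-SVP in the gas phase, with each barrier counted from the reactant at its lowest located minimum, wherever nothing else is named. To begin with the dispersion term, at B3LYP-D3(BJ)/def2-SVP, in electronic energy, the D3(BJ) dispersion term lowers the barrier, counted from the reactant at its lowest located minimum, by 2.6 kcal/mol. Another functional on the same basis set comes next. With B3LYP-D3(BJ)/def2-SVP as the reference, PBE0-D3(BJ)/def2-SVP//B3LYP-D3(BJ)/def2-SVP gives a barrier, counted from the reactant at its lowest located minimum, that is 3.5 kcal/mol higher, in electronic energy in the gas phase. Then functional and basis set both change. With B3LYP-D3(BJ)/def2-SVP as the reference, M06-2X/def2-TZVP//B3LYP-D3(BJ)/def2-SVP gives a barrier, counted from the reactant at its lowest located minimum, that is 7.9 kcal/mol higher, in electronic energy in the gas phase.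

Now the barriers themselves, in the same order. The level of the geometry gives the step a barrier that comes to 28.0 kcal/mol in electronic energy above the reactant at its lowest located minimum at B3LYP-D3(BJ)/def2-SVP in the gas phase. With the dispersion term left out, the saddle point has a barrier that comes to 30.6 kcal/mol in electronic energy above the reactant at its lowest located minimum at B3LYP/def2-SVP//B3LYP-D3(BJ)/def2-SVP in the gas phase. The second functional gives a barrier that comes to 31.5 kcal/mol in electronic energy above the reactant at its lowest located minimum at PBE0-D3(BJ)/def2-SVP//B3LYP-D3(BJ)/def2-SVP in the gas phase. The last of the levels gives a barrier that comes to 35.9 kcal/mol in electronic energy above the reactant at its lowest located minimum at M06-2X/def2-TZVP//B3LYP-D3(BJ)/def2-SVP in the gas phase.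

Now the reaction energies, again level by level. The path from the reactant to the product ends with a reaction energy of -20.9 kcal/mol in electronic energy between the reactant and the product, each at its lowest located minimum at B3LYP-D3(BJ)/def2-SVP in the gas phase. With the dispersion term left out, the same two structures give a reaction energy of -22.0 kcal/mol in electronic energy between the reactant and the product, each at its lowest located minimum at B3LYP/def2-SVP//B3LYP-D3(BJ)/def2-SVP in the gas phase. Next comes a reaction energy of -22.3 kcal/mol in electronic energy between the reactant and the product, each at its lowest located minimum at PBE0-D3(BJ)/def2-SVP//B3LYP-D3(BJ)/def2-SVP in the gas phase. The last entry is a reaction energy of -18.6 kcal/mol in electronic energy between the reactant and the product, each at its lowest located minimum at M06-2X/def2-TZVP//B3LYP-D3(BJ)/def2-SVP in the gas phase.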